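Both channels share one reactant, `CCOC=O`. Its carbonyl carbon bears a hydrogen and an ethoxy oxygen, and its ethyl group ends in a methyl carbon. Both channels also shift one hydrogen from a carbon to a neighbour of that carbon. What has to be known, then, is which hydrogen, which neighbour, and what else changes. Each channel carries its own labels on this one molecule, and a number in one says nothing about the other.

Channel 1 reads `CCO[CH:4]=[O:1]>>CC[O+]=[C-:4][OH:1]`. Here H4 is bonded to the carbonyl carbon C4, and the neighbour is the carbonyl oxygen O1. O1-H4 forms and C4-H4 breaks. C4-O1 drops to a single bond, and the bond from C4 to the ethoxy oxygen rises to a double bond. The product side is one molecule, `CC[O+]=[C-:4][OH:1]`, with a formal positive charge on the oxygen that bears the ethyl group and a formal negative charge on C4. At the saddle point C4, H4 and O1 form a ring of three atoms.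

Channel 2 reads `O=C[O:9][CH2:10][CH3:2]>>O=C[O+:9]=[CH-:10].[CH4:2]`. Now H10 is bonded to C10, the carbon attached to the ester oxygen O9, and the neighbour is the methyl carbon C2. C2-H10 forms, C10-H10 breaks, and C2-C10 breaks as well. C10-O9 rises to a double bond. The product side holds two molecules in one structure, `[CH-]=[O+]C=O` and `C`. Three of the four named atoms form a ring at the saddle point, and a bond that changes lies outside it.

The drawings name the bonds; they give no measure of them. Three things stay open. How far has each changing bond come at each saddle point? What charge do the moving hydrogen and its two neighbours carry there? How high does each saddle point stand?

To grade anything a measure is needed: by bond order is meant the Wiberg bond order in the IAO basis, by charge the IAO charge, at B3LYP-D3(BJ)/def2-SVP on the data set's geometries. For the two bonds to the moving hydrogen of channel 1: O1-H4 stands at 33% of its change in bond order at the transition state of channel 1, and C4-H4 stands at 40% of its change in bond order. And the charges at that saddle point? The computed structure carries 0.35 e on H4, with -0.50 e on O1 and 0.17 e on C4.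

Channel 2 has three bonds to grade. C2-H10 stands at 46% of its change in bond order at the transition state of channel 2, C10-H10 stands at 47% of its change in bond order, and C2-C10 stands at 50% of its change in bond order. What of its charges? The computed structure carries 0.20 e on H10, with -0.48 e on C2 and -0.17 e on C10.

That leaves the height of the two saddle points. For the energies, unless something else is named, an energy here is an electronic energy at ωB97X-D3/def2-TZVP in the gas phase, and a barrier is counted from the reactant as the data set optimised it. The energies at ωB97X-D3/def2-TZVP are those of the data set of Grambow, Pattanaik and Green; the set checked for each saddle point that the motion of the imaginary mode fits the bonds that change and reports no path followed down from any of them; bond orders, charges and any energy named at B3LYP-D3(BJ)/def2-SVP are ours, on the data set's geometries. On the two barriers: from channel 1 to channel 2 the barrier in electronic energy at ωB97X-D3/def2-TZVP in the gas phase (above the reactant as the data set optimised it) goes up by 17.1 kcal/mol, from 80.2 kcal/mol to 97.3 kcal/mol. No winner is named among these channels: the data set holds further channels from this reactant that are not told here.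

A sceptic asks next what the two sides of each step look like in energy. On that, the reaction energy in electronic energy at ωB97X-D3/def2-TZVP in the gas phase (between the two sides as the data set optimised them) on channel 1, 44.8 kcal/mol, is lower than that on channel 2, 86.0 kcal/mol. One question remains: where does each saddle point stand between its two sides? The transition state of channel 1 is early, and the transition state of channel 2 is central.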